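I look at what the forecaster saw: `[NH:7]=[CH2:6]` and `C#[C:4][CH:1](C)[OH:9]` on one side, `C[CH:1]=[O:9]` and `C#[C:4][CH2:6][NH2:7]` on the other. The forecaster pictured a group transfer around six reacting atoms. I write the changes down for myself. C6-C4 forms. N7-H9 forms. C4-C1 breaks. H9-O9 breaks. The drawn structures also show that C1-O9 rises to a double bond and that C6-N7 drops to a single bond. That is the bookkeeping. Now the reasoning that came before any number.

The forecaster reasoned that a strong carbon-carbon bond has to be given up while its replacement at C6 would still be long. The barrier was therefore expected to be not small. The forecaster argued that the six-centre arrangement should keep the cost moderate. It reasoned that trading a carbon-nitrogen double bond for a carbon-oxygen double bond should help as well. The forecaster thought the hydroxyl oxygen and the nitrogen would both assist. Its figure for the barrier should follow from these points.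

On geometry, the forecaster expected the hydrogen to sit roughly between its two partners, pulled some distance out from O9. The new carbon-carbon contact was expected to remain long, since the forecaster thought that heavy atoms would reorganise more slowly than a proton. Weighing these two against each other, the forecaster judged that the transition state should be central.

I commit to that account and turn to the calculation.

The saddle point and the energies are the RGD1 data set's: electronic energies at B3LYP-D3/TZVP in the gas phase, each side as the set optimised it, each molecule on its own. The set assigned the saddle point to this reaction with a trained classifier and reports no path followed from it at a DFT level. Bond orders (Wiberg, IAO basis) and IAO charges are ours, at B3LYP-D3(BJ)/def2-SVP on the set's geometries.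

I take the carbon-carbon contact as my opening question. The optimised saddle point has C6-C4 at 1.93 Å at the transition state. On this distance, the forecast of 2.20 Å for C6-C4 is 0.27 Å longer than the calculated value. Its partner among the carbon bonds is the one to the carbinol carbon, and I find C4-C1 at 1.68 Å.

Next the hydrogen. Where does H9 sit? The saddle point shows H9-O9 at 1.42 Å. The forecast of 1.20 Å for H9-O9 is 0.22 Å shorter than the calculated value. On the nitrogen side I read N7-H9 at 1.11 Å.

Lengths are one view. Bond orders are another, and I go through them in pairs. For the two forming bonds, the bond order of N7-H9 at the transition state, 0.64, is larger than that of C6-C4, 0.48. For the two breaking bonds, the bond order of C4-C1 at the transition state, 0.74, is larger than that of H9-O9, 0.25. The two bonds that change their multiplicity come with a bond order of 1.25 for C1-O9 at the transition state and a bond order of 1.42 for C6-N7.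

How far has each bond come? I take the carbon bonds as a pair: C6-C4 has made 46% of its change in bond order, and C4-C1 has made 28% of its change in bond order. Now the two bonds to hydrogen: N7-H9 has made 69% of its change in bond order, and H9-O9 has made 71% of its change in bond order. Setting hydrogen against carbon, at the transition state, H9-O9 is further along than C6-C4. On the other pair, at the transition state, N7-H9 is further along than C4-C1. I want one figure for the whole ring, and there is one: on average the four forming and breaking bonds stand at 54% of their change in bond order at the transition state. As to where the saddle point stands between the two sides, the blind forecast that the transition state would be central holds: the saddle point is central.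

Energies remain. I take the balance of the two sides, which is a reaction energy that comes to -14.2 kcal/mol. The way back has a 45.4 kcal/mol reverse barrier above the separate products. In the forward direction the calculation gives a 31.2 kcal/mol barrier above the separate reactants. For this height, the blind forecast of 30.0 kcal/mol for the barrier lies 1.2 kcal/mol under the calculated value and counts as a hit. A second calculation, at the more reliable ωB97M-V/def2-TZVP//B3LYP-D3(BJ)/def2-SVP and with each molecule at its lowest located minimum, gives this step a forward barrier of 40.4 kcal/mol.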